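What does one group on a carbonyl carbon do to the barrier of a ring opening? I start from the drawing of the 3-chlorophenyl member: `O=C(c1cccc(Cl)c1)[N:2]1[CH:6]=[CH:3][CH2:8]1>>O=C(c1cccc(Cl)c1)/[N:2]=[CH:6]/[CH:3]=[CH2:8]`. I read the ring. It has four atoms: N2, C6, C3 and C8. The acyl group hangs on N2. Now the changes. N2-C8 breaks. N2-C6 rises to a double bond. C3-C8 rises to a double bond. C6-C3 drops to a single bond. That gives an open chain with the acyl group still on N2.

Next, the partner: `O=C(C1CCC1)[N:2]1[CH:6]=[CH:3][CH2:8]1`. I compare the two drawings atom by atom. The ring is the same. The carbonyl is the same. One group differs, 3-chlorophenyl in one member and cyclobutyl in the other. Where does it sit? It sits on the carbonyl carbon. That carbon stands between the group and N2. So the group is on none of the ring atoms, and it is further off than the atoms next to the breaking bond.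

Three questions, then. Does a group placed there touch the barrier at all? Does it touch the charges on the atoms of the breaking bond? Does it touch the energy at the end of the step? I take them in that order.

I need energies now. Here the level is ωB97M-V/def2-TZVP//B3LYP-D3(BJ)/def2-SVP in the gas phase, energies are told in electronic energy and a barrier is measured from the reactant at its lowest located minimum, save where something else is named. The barrier comes up for both members. From the 3-chlorophenyl member to the cyclobutyl member the barrier in electronic energy above the reactant at its lowest located minimum at ωB97M-V/def2-TZVP//B3LYP-D3(BJ)/def2-SVP in the gas phase goes up by 1.1 kcal/mol, from 36.0 kcal/mol to 37.1 kcal/mol.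

On to the saddle points. Charges are IAO charges and bond orders are Wiberg bond orders in the IAO basis, at B3LYP-D3(BJ)/def2-SVP. Where on the path does each one stand? The transition state is central in both members.

The one bond that breaks is N2-C8. N2 is the ring atom nearest the group. I look at the charges on its two ends. The two members are about the same in the charge on N2 and the charge on C8, all at the transition state.

Now the end of the step. The chains are `C=C/C=N/C(=O)c1cccc(Cl)c1` and `C=C/C=N/C(=O)C1CCC1`. I set them against their rings. The reaction energy in electronic energy between the reactant and the product, each at its lowest located minimum at ωB97M-V/def2-TZVP//B3LYP-D3(BJ)/def2-SVP in the gas phase for the 3-chlorophenyl member, -13.8 kcal/mol, is lower than that for the cyclobutyl member, -11.8 kcal/mol.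

One check remains: the pair of barriers at the level of the geometries. The barrier in electronic energy above the reactant at its lowest located minimum at B3LYP-D3(BJ)/def2-SVP in the gas phase for the 3-chlorophenyl member, 34.4 kcal/mol, is lower than that for the cyclobutyl member, 35.7 kcal/mol.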